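As drawn, the ylide `C/[N+:3]([CH2-:5])=[CH:1]\C#N` carries a cyano group on C1, a methyl group on N3 and nothing but hydrogen on the methylene end C5. Its partner `C/[CH:8]=[CH:6]/C=O` bears a methyl group on C8 and the formyl group on C6. In the product `C[N:3]1[CH2:5][C@H:6](C=O)[C@@H:8](C)[C@H:1]1C#N` the new bonds C1-C8 and C5-C6 close a saturated ring of five atoms, and C8-C6 and N3-C1 drop to single bonds. The path treated has the exo shape, with the formyl group s-cis to the C8-C6 double bond.

From the structures alone, the forecaster reasoned that the cyano group makes this a stabilised dipole meeting an activated alkene, and that such pairs should have a positive electronic barrier of ordinary height. It thought that the exo arrangement and the s-cis form of the enal would each add some cost. For the reaction energy, the forecaster argued that trading two pi bonds for two sigma bonds should release much energy, and it expected the loss of conjugation in both partners to temper that release.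

A convention comes before any energy: energies are given in electronic energy at ωB97M-V/def2-TZVP//B3LYP-D3(BJ)/def2-SVP in the gas phase, unless something else is named, and a barrier is counted from the separated molecules. For this saddle point the calculation gives a barrier of -2.8 kcal/mol in electronic energy above the separated molecules at ωB97M-V/def2-TZVP//B3LYP-D3(BJ)/def2-SVP in the gas phase. On the height of the saddle point, the blind forecast of 12.0 kcal/mol for the barrier in electronic energy above the separated molecules at ωB97M-V/def2-TZVP//B3LYP-D3(BJ)/def2-SVP in the gas phase was 14.8 kcal/mol too high. The product side is fixed by a -61.0 kcal/mol reaction energy in electronic energy between the separate, relaxed molecules of the two sides at ωB97M-V/def2-TZVP//B3LYP-D3(BJ)/def2-SVP in the gas phase. The blind forecast of -40.0 kcal/mol for the reaction energy in electronic energy between the separate, relaxed molecules of the two sides at ωB97M-V/def2-TZVP//B3LYP-D3(BJ)/def2-SVP in the gas phase was 21.0 kcal/mol too high.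

The same saddle point can be quoted in other kinds of energy. With vibrational zero-point terms included one finds a barrier of -0.7 kcal/mol in electronic energy with zero-point energy above the separated molecules at ωB97M-V/def2-TZVP//B3LYP-D3(BJ)/def2-SVP in the gas phase. The enthalpy of activation is the difference in enthalpy between the transition state and its reference, that is, the electronic difference with zero-point and thermal terms added. Here it appears as a barrier of -1.4 kcal/mol in enthalpy above the separated molecules at ωB97M-V/def2-TZVP//B3LYP-D3(BJ)/def2-SVP in the gas phase. The free energy yields a barrier of 12.3 kcal/mol in free energy (harmonic, 1 atm) above the separated molecules at ωB97M-V/def2-TZVP//B3LYP-D3(BJ)/def2-SVP in the gas phase; as a shift, going from electronic energy to free energy (harmonic, 1 atm) at B3LYP-D3(BJ)/def2-SVP in the gas phase raises the barrier, counted from the separated molecules, by 15.1 kcal/mol. Treating the low modes differently leads to a barrier of 12.8 kcal/mol in free energy (low modes after Grimme, 1 atm) above the separated molecules at ωB97M-V/def2-TZVP//B3LYP-D3(BJ)/def2-SVP in the gas phase. Changing the standard state leaves a barrier of 10.4 kcal/mol in free energy (harmonic, 1 M) above the separated molecules at ωB97M-V/def2-TZVP//B3LYP-D3(BJ)/def2-SVP in the gas phase, and with both changes there is a barrier of 10.9 kcal/mol in free energy (low modes after Grimme, 1 M) above the separated molecules at ωB97M-V/def2-TZVP//B3LYP-D3(BJ)/def2-SVP in the gas phase.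

The level of theory remains to be varied: keeping the structures of the saddle point and of the minima on both sides as B3LYP-D3(BJ)/def2-SVP gave them, the barrier in electronic energy above the separated molecules in the gas phase is -6.2 kcal/mol at B3LYP-D3(BJ)/def2-SVP, -4.6 kcal/mol at M06-2X/6-311+G(d,p), -6.0 kcal/mol at M06-2X/6-31G(d), -7.5 kcal/mol at PBE0-D3(BJ)/def2-SVP and -2.8 kcal/mol at ωB97M-V/def2-TZVP. Against the geometry's own level, in electronic energy in the gas phase, the change from B3LYP-D3(BJ)/def2-SVP to M06-2X/6-311+G(d,p)//B3LYP-D3(BJ)/def2-SVP raises the barrier, counted from the separated molecules, by 1.6 kcal/mol. With the other basis, in electronic energy in the gas phase, the change from B3LYP-D3(BJ)/def2-SVP to M06-2X/6-31G(d)//B3LYP-D3(BJ)/def2-SVP moves the barrier, counted from the separated molecules, by 0.2 kcal/mol, which counts as about the same. Finally, in electronic energy in the gas phase, the change from B3LYP-D3(BJ)/def2-SVP to PBE0-D3(BJ)/def2-SVP//B3LYP-D3(BJ)/def2-SVP lowers the barrier, counted from the separated molecules, by 1.3 kcal/mol.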